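What are the ways in which the nitrone `C=[N+]([O-])C1CC1` can add to the alkyne `C#Cc1c(F)c(F)c(F)c(F)c1F`, and how high is the barrier on each of them?

Good question, and the place to begin is the drawing, before any energy. Look at the nitrone with its labels, `C1CC1[N+:9](=[CH2:7])[O-:5]`. C7 is a methylene end with two hydrogens, and it is double-bonded to N9. N9 carries the cyclopropyl group and a positive formal charge, and it is also bonded to O5, which carries the negative formal charge. Now look at the alkyne, `Fc1c(F)c(F)c([C:1]#[CH:6])c(F)c1F`. C1 and C6 share the triple bond. C6 carries one hydrogen, and C1 carries the ring with five fluorines.

The two ends of the nitrone that can react are C7 and O5, and the two alkyne carbons can meet them in two ways. Two bonds form on each path. On the substituted carbon at oxygen path, drawn as `C1CC1[N+:9](=[CH2:7])[O-:5].Fc1c(F)c(F)c([C:1]#[CH:6])c(F)c1F>>Fc1c(F)c(F)c([C:1]2=[CH:6][CH2:7][N:9](C3CC3)[O:5]2)c(F)c1F`, C7-C6 forms and O5-C1 forms. On the substituted carbon at carbon path, drawn as `C1CC1[N+:9](=[CH2:7])[O-:5].Fc1c(F)c(F)c([C:1]#[CH:6])c(F)c1F>>Fc1c(F)c(F)c([C:1]2=[CH:6][O:5][N:9](C3CC3)[CH2:7]2)c(F)c1F`, C7-C1 forms and O5-C6 forms. On both paths C7-N9 drops to a single bond and C1-C6 drops from a triple to a double bond. Either way the new ring holds five atoms: C1, C6, C7, N9 and O5.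

What would one expect from these drawings alone? The forecaster reasoned that the fluorinated ring on C1 would stay away from C7 and the cyclopropyl group on the substituted carbon at oxygen path. It reasoned that the ortho fluorines would get in the way of C7 on the substituted carbon at carbon path. The forecaster argued that O5 should be the nucleophilic end of the nitrone and C7 the electrophilic end. It reasoned that the aryl group would polarise the alkyne to pair C1 with O5 and C6 with C7, but this premise is probably mistaken, as the electron-poor ring should make C6, not C1, the more electrophilic carbon. The forecaster expected that the substituted carbon at oxygen path would have the lower barrier.

Unless the sentence names something else, read every energy as electronic energy at ωB97M-V/def2-TZVP on geometries from B3LYP-D3(BJ)/def2-SVP in the gas phase and every barrier as measured from the separated molecules. As to the two barriers, the blind forecast that the substituted carbon at oxygen path would have the lower barrier does not hold: the barrier in electronic energy above the separated molecules at ωB97M-V/def2-TZVP//B3LYP-D3(BJ)/def2-SVP in the gas phase on the substituted carbon at oxygen path, 11.5 kcal/mol, and that on the substituted carbon at carbon path, 11.9 kcal/mol, are about the same.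

Now let us follow each path to its transition state, one at a time. By bond order is meant the Wiberg bond order in the IAO basis, at B3LYP-D3(BJ)/def2-SVP.

Take the path that joins C1 to O5. The optimised structure has 2.04 Å for C7-C6 and 2.36 Å for O5-C1 at the transition state of the substituted carbon at oxygen path. C7-C6 is further along than O5-C1 at the transition state of the substituted carbon at oxygen path.

Now take the path that joins C1 to C7. Its optimised structure has 2.26 Å for C7-C1 and 1.99 Å for O5-C6 at the transition state of the substituted carbon at carbon path. O5-C6 and C7-C1 are about equally far along at the transition state of the substituted carbon at carbon path.

Next, put the two barriers side by side. Here the barrier in electronic energy above the separated molecules at ωB97M-V/def2-TZVP//B3LYP-D3(BJ)/def2-SVP in the gas phase of the substituted carbon at carbon path and that of the substituted carbon at oxygen path lie 0.4 kcal/mol apart, which counts as about the same. The substituted carbon at oxygen path and the substituted carbon at carbon path lie too close to name a winner.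

We can still ask what separates the two transition states. How far have the forming bonds come on each path? The mean share of their change in bond order that the two forming bonds have made at the transition state of the substituted carbon at oxygen path, 31%, and that at the transition state of the substituted carbon at carbon path, 32%, are about the same. How evenly do the two forming bonds share that progress? The synchronicity at the transition state of the substituted carbon at carbon path, 0.95, is larger than that at the transition state of the substituted carbon at oxygen path, 0.64. And where along the path do the transition states stand? The transition state is early in both paths.

The products come next, each with its new ring. The reaction energy in electronic energy between the separate, relaxed molecules of the two sides at ωB97M-V/def2-TZVP//B3LYP-D3(BJ)/def2-SVP in the gas phase on the substituted carbon at oxygen path, -51.1 kcal/mol, is higher than that on the substituted carbon at carbon path, -53.4 kcal/mol.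

To close the comparison, the barrier in electronic energy above the separated molecules at B3LYP-D3(BJ)/def2-SVP in the gas phase on the substituted carbon at carbon path, 7.4 kcal/mol, is higher than that on the substituted carbon at oxygen path, 4.5 kcal/mol.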